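`Clc1ccc([C:7]#[N+:5][S-:9])cc1.C[C:4]#[C:6]C=O`

The nitrile carbon C7 carries a para-chlorophenyl ring, and its neighbour N5 carries S9, the terminal sulfur with the negative charge. On the alkyne, C4 bears a methyl group and C6 bears an aldehyde group. The whole step is `Clc1ccc([C:7]#[N+:5][S-:9])cc1.C[C:4]#[C:6]C=O>>C[c:4]1[c:7](-c2ccc(Cl)cc2)[n:5][s:9][c:6]1C=O`. Two bonds form, C7-C4 and S9-C6. The product holds a five-membered ring with nitrogen and sulfur side by side.

The step drawn here, read from left to right, is a 1,3-dipolar cycloaddition of a nitrile sulfide to an alkyne.

What should the climb cost, and what should the step release? The forecaster reasoned that the chlorophenyl ring on C7 would stabilise the dipole slightly and raise the barrier a little. It expected the electron-poor alkyne to narrow the gap between the frontier orbitals. The dipole would have to bend and the alkyne to bow, which should cost something. An early transition state with sulfur leading should limit that cost. For the overall energy, the forecaster reasoned that two pi bonds would be traded for two sigma bonds. It expected the new aromatic ring and the loss of a high-energy dipole to release a great deal of energy, and it judged the weak carbon-sulfur bond the one check on that release.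

How high is the saddle point, then? Energies are given in electronic energy at ωB97M-V/def2-TZVP//B3LYP-D3(BJ)/def2-SVP in the gas phase, unless something else is named, and a barrier is counted from the separated molecules. The calculation finds a 10.6 kcal/mol barrier in electronic energy above the separated molecules at ωB97M-V/def2-TZVP//B3LYP-D3(BJ)/def2-SVP in the gas phase. The blind forecast of 11.0 kcal/mol for the barrier in electronic energy above the separated molecules at ωB97M-V/def2-TZVP//B3LYP-D3(BJ)/def2-SVP in the gas phase was 0.4 kcal/mol too high, which counts as a hit.

What do the other kinds of energy make of the same saddle point? Zero-point energy brings an 11.5 kcal/mol barrier in electronic energy with zero-point energy above the separated molecules at ωB97M-V/def2-TZVP//B3LYP-D3(BJ)/def2-SVP in the gas phase. Enthalpy shows an 11.1 kcal/mol barrier in enthalpy above the separated molecules at ωB97M-V/def2-TZVP//B3LYP-D3(BJ)/def2-SVP in the gas phase. Free energy then shows a 23.9 kcal/mol barrier in free energy (harmonic, 1 atm) above the separated molecules at ωB97M-V/def2-TZVP//B3LYP-D3(BJ)/def2-SVP in the gas phase. Low modes after Grimme give a 24.6 kcal/mol barrier in free energy (low modes after Grimme, 1 atm) above the separated molecules at ωB97M-V/def2-TZVP//B3LYP-D3(BJ)/def2-SVP in the gas phase. A free energy meant for dissolved molecules refers to a standard state of fixed concentration, a mole per litre, in place of a fixed pressure. On that state the harmonic count shows a 22.0 kcal/mol barrier in free energy (harmonic, 1 M) above the separated molecules at ωB97M-V/def2-TZVP//B3LYP-D3(BJ)/def2-SVP in the gas phase. The Grimme count on that state shows a 22.7 kcal/mol barrier in free energy (low modes after Grimme, 1 M) above the separated molecules at ωB97M-V/def2-TZVP//B3LYP-D3(BJ)/def2-SVP in the gas phase.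

From where is the climb counted? Counted from the complex of the two partners the barrier in electronic energy at B3LYP-D3(BJ)/def2-SVP in the gas phase is 10.4 kcal/mol higher than counted from the separated molecules. Keep basis-set superposition in mind: with a double-zeta basis, partners that sit close use each other's basis functions, so the complex and the saddle point both come out a few kcal/mol too low relative to the separated molecules.

The calculation reports an 18.6 kcal/mol barrier in electronic energy above the complex of the two partners at ωB97M-V/def2-TZVP//B3LYP-D3(BJ)/def2-SVP in the gas phase. The matching free-energy count comes to a 19.9 kcal/mol barrier in free energy (low modes after Grimme, 1 M) above the complex of the two partners at ωB97M-V/def2-TZVP//B3LYP-D3(BJ)/def2-SVP in the gas phase.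

Where does the step lead? The path closes on a -77.5 kcal/mol reaction energy in electronic energy between the minima at the two ends of the path at ωB97M-V/def2-TZVP//B3LYP-D3(BJ)/def2-SVP in the gas phase. Its two ends also carry a -68.2 kcal/mol reaction energy in electronic energy between the minima at the two ends of the path at B3LYP-D3(BJ)/def2-SVP in the gas phase. The full reaction shows a -85.4 kcal/mol reaction energy in electronic energy between the separate, relaxed molecules of the two sides at ωB97M-V/def2-TZVP//B3LYP-D3(BJ)/def2-SVP in the gas phase. The blind forecast of -66.0 kcal/mol for the reaction energy in electronic energy between the separate, relaxed molecules of the two sides at ωB97M-V/def2-TZVP//B3LYP-D3(BJ)/def2-SVP in the gas phase was 19.4 kcal/mol too high.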